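Which bonds have to be made and broken here? You read that off the drawing: `CC(=O)[C:3]#[N+:1][O-:7].c1cncc([C:2]#[CH:5])c1>>CC(=O)[c:3]1[n:1][o:7][c:2](-c2cccnc2)[cH:5]1`. The step drawn here, read from left to right, is a 1,3-dipolar cycloaddition of a nitrile oxide to an alkyne.

Two bonds have to be made, C3-C5 and O7-C2, and neither exists in the starting molecules. And what has to be broken? Nothing outright: every pair of atoms bonded at the start stays bonded in the product. What changes for those pairs is the bond as drawn.

Take the left-hand molecule. An acetyl group, a methyl group on a carbonyl carbon, sits on C3. C3 carries a triple bond to N1, N1 bears the positive formal charge, and O7, bonded to N1, bears the negative one. Now the right-hand molecule. C5 is the terminal alkyne carbon and bears one hydrogen. C2 is the inner alkyne carbon and bears a pyridine ring, attached through the ring carbon that is separated from the ring nitrogen by one other carbon. The carbonyl group and the pyridine ring stand outside the labelled atoms.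

So which ends meet? C3 meets C5, and O7 meets C2. C3-N1 and C5-C2 are triple bonds as drawn at the start, and neither is a triple bond in the product. N1-O7 is drawn as a single bond on both sides. The product has a new ring running through C3, N1, O7, C2 and C5, and it carries no formal charges: C3 bears the acetyl group, C2 the pyridine ring, and C5 its hydrogen.

B3LYP-D3(BJ)/def2-SVP, gas phase, for energies, geometries and harmonic frequencies alike; in this class two molecules meet at the saddle point, and both barriers count from the separated molecules. Added here is the change in zero-point energy, the energy that a molecule's vibrations keep even at absolute zero. 4.4 kcal/mol in electronic energy, 4.6 kcal/mol with zero-point energy: a correction of +0.2 kcal/mol. 118 reactions counted for the class: a median correction of +0.6 kcal/mol, four in five between +0.3 kcal/mol and +1.0 kcal/mol. What to try on a further reaction of the class: add 0.6 kcal/mol, allow a margin of 0.4 kcal/mol; at least four cases in five stayed inside that. Here: 5.0 kcal/mol by the sum, 4.6 kcal/mol by the calculation: 0.4 kcal/mol apart, inside the margin.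

How often such an estimate holds was counted on some computed cases of the class; for further cases it may hold less often.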